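Problem, copied out for later: `C=C/C(C)=[N:5]\[H].[N:2]#[N:7]>>C=C/C(C)=[N:5]/[N:2]=[N:7]\[H]`. How high is the barrier, and which of N7-H5 and N5-N2 is further along at the transition state? Give the answer in the following convention. The RGD1 data set gives the saddle point and the energies: electronic energies at B3LYP-D3/TZVP in the gas phase, each side as the set optimised it, each molecule on its own. Ours, on the set's geometries, are the bond orders (Wiberg, IAO basis) and the IAO charges, at B3LYP-D3(BJ)/def2-SVP. The set assigned the saddle point to this reaction with a trained classifier, and it reports no path followed from it at a DFT level.

Solution. Read the drawn structures side by side. The reactants are an imine, `C=C/C(C)=[N:5]\[H]`, whose nitrogen N5 carries H5, and dinitrogen, `[N:2]#[N:7]`. The product is one molecule, `C=C/C(C)=[N:5]/[N:2]=[N:7]\[H]`. In it N5 is bonded to N2, and the former H5 sits on N7. So two bonds form, N5-N2 and N7-H5, and one bond, N5-H5, breaks. The triple bond N2-N7 is drawn as a double bond in the product.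

What kind of transition state does this give? The reacting atoms N5, H5, N7 and N2 form a ring of four atoms, with the hydrogen handed across the ring.

How do the three distances look at the saddle point? The optimised structure has N7-H5 at 1.14 Å and N5-N2 at 2.02 Å and N5-H5 at 1.67 Å at the transition state.

How far has each changing bond come? In bond order terms, N7-H5 stands at 70% of its change in bond order, and N5-N2 stands at 42% of its change in bond order. For the breaking bond, N5-H5 stands at 70% of its change in bond order. That bears on the second question of the problem: N7-H5 is further along than N5-N2 at the transition state.

Where does the saddle point sit overall? On average the three forming and breaking bonds stand at 61% of their change in bond order at the transition state, and the transition state is late.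

How high is the climb? The calculation finds a barrier above the separate reactants that comes to 86.3 kcal/mol. What does the product side look like in energy? Computed for the step is a reaction energy of 59.5 kcal/mol. For the back reaction there is a reverse barrier of 26.8 kcal/mol above the product.

The answer: a barrier of 86.3 kcal/mol above the separate reactants at B3LYP-D3/TZVP; N7-H5 further along than N5-N2 at the transition state. A second calculation, at the more reliable ωB97M-V/def2-TZVP//B3LYP-D3(BJ)/def2-SVP and with each molecule at its lowest located minimum, gives this step a forward barrier of 93.4 kcal/mol.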